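The forecaster saw no number of the calculation; it had only the structures, the bonds that change, the level and the medium to go on. The step as drawn is `CC[N+:3](=[CH2:1])[O-:7].COC(=O)C[C:2](C)=[CH2:8]>>CC[N:3]1[CH2:1][CH2:8][C@@:2](C)(CC(=O)OC)[O:7]1`. As drawn, from left to right, this step is a 1,3-dipolar cycloaddition of a nitrone to an alkene. Partner A is `[CH2:1]=[N+:3]([O-:7])CC`, which bears C1, N3 and O7, and partner B is `[CH2:8]=[C:2](C)CC(=O)OC`, which bears C2 and C8.

Reading the drawing: C1 is a methylene carbon double-bonded to N3. N3 carries the ethyl group and the formal positive charge, and O7 carries the formal negative charge. In partner B, C8 is the unsubstituted methylene end of the double bond, while C2 carries a methyl group and a methylene linked to the ester group. C1-C8 forms and O7-C2 forms, and a five-membered ring closes through N3. C1-N3 drops to a single bond, and C8-C2 drops to a single bond.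

The forecaster judged the alkene to be nonpolar and the ester group too remote to matter, so it expected orbital overlap to govern the step. It reasoned that C1-C8 would be the more advanced bond, between two ends of like size. It expected O7-C2 to trail at the carbon that becomes quaternary, with a weaker match of orbital coefficients. Both forming bonds should still be distant from their final lengths, and the forecaster concluded that the transition state would be early. The forecaster expected the two substituents on C2 to add to the cost of the step. It also thought that the entropy lost in bringing two molecules together would add to the free-energy barrier.

Now the calculation. Along the path the bonds change in one stage. Take the carbon-carbon bond: the calculation has a C1-C8 distance of 1.54 Å at the product end of the path and a C1-C8 distance of 2.14 Å at the transition state. The forecast of 2.20 Å for C1-C8 came out 0.06 Å too long, which counts as a hit. Over on the oxygen side, the optimised path carries an O7-C2 distance of 1.46 Å at the product end of the path and an O7-C2 distance of 2.19 Å at the transition state. The forecast of 2.50 Å for O7-C2 came out 0.31 Å too long.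

Charges are IAO charges and bond orders are Wiberg bond orders in the IAO basis, at B3LYP-D3(BJ)/def2-SVP. The two new bonds stand at C1-C8 with a bond order of 0.42 at the transition state and O7-C2 with a bond order of 0.30. The bonds of the original frameworks show C1-N3 with a bond order of 1.37, C8-C2 with a bond order of 1.50 and N3-O7 with a bond order of 1.20. C1-C8 has made 42% of its change in bond order, and O7-C2 has made 32% of its change in bond order. The two forming bonds have made 37% of their change in bond order on average, and the step carries a synchronicity of 0.87 at the transition state. The blind forecast that the transition state would be early holds: the transition state is early.

Charges on the ends of partner A, for the record: its carbon end carries -0.25 e on C1 at the reactant end of the path and -0.18 e on C1 at the transition state. Its oxygen end carries -0.54 e on O7 at the reactant end of the path and -0.47 e on O7 at the transition state. Between the frontier orbitals of the two partners, the gap from the HOMO of partner B to the LUMO of partner A at B3LYP-D3(BJ)/def2-SVP, 6.2 eV, is larger than the gap from the HOMO of partner A to the LUMO of partner B at B3LYP-D3(BJ)/def2-SVP, 5.9 eV.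

Then the energy. Energies are given in free energy (harmonic, 1 M) at ωB97M-V/def2-TZVP//B3LYP-D3(BJ)/def2-SVP in the gas phase and a barrier is counted from the separated molecules, unless something else is named. The transition state computed for this step is the endo one. Overall the step has a reaction energy of -22.5 kcal/mol at ωB97M-V/def2-TZVP//B3LYP-D3(BJ)/def2-SVP in the gas phase, in free energy (harmonic, 1 M), between the separate, relaxed molecules of the two sides.

For the cost of reaching the saddle point, start with the partners themselves: the electronic distortion energy of partner B at B3LYP-D3(BJ)/def2-SVP in the gas phase, 11.2 kcal/mol, is smaller than that of partner A, 16.1 kcal/mol. The 16.1 kcal/mol of electronic energy to distort partner A, the 11.2 kcal/mol of electronic energy to distort partner B and the electronic interaction energy of -22.4 kcal/mol between them add up to the barrier of 4.9 kcal/mol in electronic energy above the separated molecules at B3LYP-D3(BJ)/def2-SVP in the gas phase.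

The number to hold on to for this step is a 24.7 kcal/mol barrier at ωB97M-V/def2-TZVP//B3LYP-D3(BJ)/def2-SVP in the gas phase, in free energy (harmonic, 1 M), above the separated molecules. The blind forecast of 27.0 kcal/mol for the barrier in free energy (harmonic, 1 M) above the separated molecules at ωB97M-V/def2-TZVP//B3LYP-D3(BJ)/def2-SVP in the gas phase came out 2.3 kcal/mol too high.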